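Note to self: read the drawing before anything else. The step as drawn is `O=C/[CH:5]=[CH:3]/[CH:6]=[CH:4]/CCCC[CH:7]=[CH2:8]>>O=C[C@@H:5]1[CH2:8][C@@H:7]2CCCC[C@@H:4]2[CH:6]=[CH:3]1`. C5 carries the aldehyde group and is double-bonded to C3. C3 is joined to C6, and C6 is double-bonded to C4. Neither C3 nor C6 carries a group beyond its hydrogen. C4 carries a chain of four methylene carbons, and that chain ends at C7, which is double-bonded to the methylene end C8. The aldehyde group and the chain sit at the two ends of the four-carbon run from C5 to C4.

As drawn, from left to right, this step is an intramolecular Diels-Alder reaction.

Both new bonds are drawn between atoms of one molecule: C4-C7 forms, and C5-C8 forms. C3-C5 drops to a single bond, C4-C6 drops to a single bond, C7-C8 drops to a single bond, and C6-C3 rises to a double bond. The drawn product has two fused six-membered rings. C4 and C7 are the atoms that the two rings share. C8 ends up as a ring methylene, C5 keeps the aldehyde group, and the drawing gives defined stereocentres at C4, C5 and C7.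

Now the conventions for this page. Unless something else is named, barriers are counted from the minimum at the reactant end of the path and given in electronic energy, in the gas phase, at B3LYP-D3(BJ)/def2-SVP. For the bonds, charges are IAO charges and bond orders are Wiberg bond orders in the IAO basis.

Where does the transition state lie? The transition state comes at 48% of the stretch of the path in which the bonds change. Now the atoms C4 and C7, and C5 and C8. 48% of the way along the stretch of the path in which the bonds change, the electronic energy at B3LYP-D3(BJ)/def2-SVP in the gas phase lies 14.6 kcal/mol above the minimum at the reactant end of the path; C4-C7 measures 2.21 Å (bond order 0.37), C5-C8 measures 2.29 Å (0.33). The optimised saddle point is cis at the ring fusion, and it is s-trans at the carbonyl group on C5, whose oxygen is on the side of its bond to C5 away from the double bond C3-C5.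

How high is the barrier? The calculation gives a barrier that comes to 14.6 kcal/mol in electronic energy above the minimum at the reactant end of the path at B3LYP-D3(BJ)/def2-SVP in the gas phase, and a barrier that comes to 19.2 kcal/mol in electronic energy above the minimum at the reactant end of the path at ωB97M-V/def2-TZVP//B3LYP-D3(BJ)/def2-SVP in the gas phase stands beside it.

How far have the bond changes come at the transition state? Judged by how far the bond changes have come at the transition state, 36% on average (under 40% early, over 60% late), the transition state is early; the per cent of the stretch says where it lies on the way, which is another measure. Along the path the bonds change in one stage.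

Now past the saddle point, back at C4 with C7 and C5 with C8. 96% of the way along the stretch of the path in which the bonds change, the electronic energy at B3LYP-D3(BJ)/def2-SVP in the gas phase lies 21.3 kcal/mol below the minimum at the reactant end of the path; C4-C7 measures 1.69 Å (bond order 0.92), C5-C8 measures 1.76 Å (0.89). At 96% of that stretch the path is not yet at its end: the energy there lies 12.3 kcal/mol above the minimum at the product end of the path. The step has a -33.6 kcal/mol reaction energy in electronic energy between the minima at the two ends of the path at B3LYP-D3(BJ)/def2-SVP in the gas phase.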